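`C[C:4]1(C)[CH:1]=[C:2](c2cc(F)cc(F)c2)[CH:5]=[CH:6][S:3]1>>C[C:4](C)=[CH:1]/[C:2](c1cc(F)cc(F)c1)=[CH:5]\[CH:6]=[S:3]`

`CC(C)O[C:2]1=[CH:1][C:4](C)(C)[S:3][CH:6]=[CH:5]1>>CC(C)O/[C:2]([CH:1]=[C:4](C)C)=[CH:5]/[CH:6]=[S:3]`

Each of the two reactions drawn here, read from left to right, is a six-electron ring opening of a 2H-thiopyran, in which the bond from sulfur to the saturated ring carbon breaks, to an open-chain thiocarbonyl compound with a cis middle double bond.

Both reactants share a ring of six atoms, five carbons and one sulfur, and both carry two methyl groups on the saturated ring carbon. Going round the ring, S3 is bonded to C4, C4 to C1, C1 to C2, C2 to C5, C5 to C6, and C6 back to S3. C4 is the saturated carbon that bears the methyl groups. C1-C2 and C5-C6 are drawn double, and the remaining ring bonds are drawn single. In both reactions S3-C4 breaks, and no new bond forms. In the same step S3-C6, C4-C1 and C2-C5 each rise to a double bond, while C1-C2 and C5-C6 each drop to a single bond. The one group that changes stands on C2. In the 3,5-difluorophenyl member, C2 carries a 3,5-difluorophenyl group through a carbon of that benzene ring; in the isopropoxy member, it carries an isopropoxy group through oxygen. C2 is neither end of the breaking bond nor next to either end: C1 stands between it and C4, and C5 and C6 stand between it and S3. The group therefore sits further off, on a carbon whose two ring bonds both change order. In each product the chain ends at one side in C4 with its two methyl groups and at the other in S3, bonded to C6, and the changed group stays on C2.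

Two barriers that lie 1.0 kcal/mol or less apart count as too close to call; a barrier means, for both members, the height above the reactant at its lowest located minimum; the geometries come from B3LYP-D3(BJ)/def2-SVP for both levels; the numbers compared are electronic energies in the gas phase.

At M06-2X/def2-TZVP the calculation gives 28.8 kcal/mol for the 3,5-difluorophenyl member and 25.6 kcal/mol for the isopropoxy member: the isopropoxy member has the lower one, by 3.2 kcal/mol.

At ωB97M-V/def2-TZVP one finds a barrier of 30.2 kcal/mol for the 3,5-difluorophenyl member and of 26.6 kcal/mol for the isopropoxy member; the gap is 3.6 kcal/mol, and the lower barrier is the isopropoxy member's.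

The barriers move by +1.4 kcal/mol for the 3,5-difluorophenyl member and by +1.0 kcal/mol for the isopropoxy member between M06-2X/def2-TZVP and ωB97M-V/def2-TZVP; the gap between the two, counted as the isopropoxy member's barrier less the 3,5-difluorophenyl member's, changes from -3.2 kcal/mol to -3.6 kcal/mol, by 0.4 kcal/mol.

Taking the counted pairs of the class together, 263 pairs of 242 reactions, a gap moves by 0.2 kcal/mol in the median where a barrier moves by 1.2 kcal/mol (sizes alone), and by 0.4 kcal/mol or less in eight pairs of ten; counted over the 154 pairs whose gap is called at M06-2X/def2-TZVP: the same order at ωB97M-V/def2-TZVP in 148, the other order in none, too close to call in 6; the count holds this pair too.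

Should a further pair of this class come up, what the gap is at M06-2X/def2-TZVP serves as the estimate at ωB97M-V/def2-TZVP, and 0.4 kcal/mol is what eight of ten keep within; a single barrier is another matter: its median move, 1.2 kcal/mol, is at least twice the gap's, 0.2 kcal/mol; the 0.4 kcal/mol comes from the spread of the gaps' moves and holds nothing of the error of either level.

This pair's own move of the gap, 0.4 kcal/mol, lies within the 0.4 kcal/mol of eight in ten; the pair's order holds: the isopropoxy member has the lower barrier at M06-2X/def2-TZVP and at ωB97M-V/def2-TZVP.

How often such an estimate holds was counted on some computed cases of the class; for further cases it may hold less often.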